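On seeing `CCOC(=O)c1ccc(/[N:5]=[C:2](\C)[N:4]=[N+:8]=[N-:1])cc1>>CCOC(=O)c1ccc(-[n:5]2[c:2](C)[n:4][n:8][n:1]2)cc1`, the forecaster thought at once of the lone pair on the imine nitrogen N5 and expected it to attack N1, the end nitrogen of the azide.

The step drawn here, read from left to right, is an azide-tetrazole ring closure.

The drawing can be read before anything is worked out. The starting material is an open chain that runs from the benzene ring through N5, C2 and N4 into the azide. N8 stands in the middle of the azide and N1 at its end. As drawn, N8 carries a formal plus charge and N1 a formal minus charge. C2 carries a methyl group, and the ethyl ester stands para to N5 on the benzene ring. N5-N1 is the one new bond that forms, and no bond in the drawing breaks. The product carries a five-membered ring of four nitrogens and one carbon, with no formal charges as drawn.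

The forecaster reasoned that the closure would be strongly exergonic because an aromatic ring forms from an open, charge-separated azide. The forecaster concluded that the transition state should come early. The new N5-N1 bond should then still be stretched well beyond its length in the finished ring, and the forecaster guessed a figure for that distance.

For the barrier, the forecaster reasoned that the para ester would pull electron density out of N5 through the benzene ring and make it a weaker nucleophile. That should raise the barrier. The methyl group on C2 was thought to help slightly as a mild donor. The forecaster assumed that the lowest reactant minimum would have the azide turned away from N5. Bringing it round should cost some energy before the bond could form, and that cost would count in a barrier measured from the lowest minimum. The forecaster concluded that the ester and this toll should put the free-energy barrier somewhat above the intrinsic electronic one, and it guessed a single figure for the barrier.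

Now to the calculation. For the energies that come next, barriers are counted from the reactant at its lowest located minimum; unless something else is named they are given in free energy (low modes after Grimme, 1 M), in the gas phase, at ωB97M-V/def2-TZVP//B3LYP-D3(BJ)/def2-SVP. Along the way from open azide to closed ring, the path runs in one stage.

A chemist choosing a solvent asks first what the surrounding medium does to the climb. Going from the gas phase to a conductor-like polarizable continuum model of toluene at B3LYP-D3(BJ)/def2-SVP, in electronic energy, moves the barrier, counted from the reactant at its lowest located minimum, by 0.2 kcal/mol, which counts as about the same. With the other model of that solvent, going from the gas phase to the SMD (solvation model based on density) continuum model of toluene at B3LYP-D3(BJ)/def2-SVP, in electronic energy, moves the barrier, counted from the reactant at its lowest located minimum, by 0.9 kcal/mol, which counts as about the same. Switching solvent, going from the gas phase to a conductor-like polarizable continuum model of acetonitrile at B3LYP-D3(BJ)/def2-SVP, in electronic energy, moves the barrier, counted from the reactant at its lowest located minimum, by 0.5 kcal/mol, which counts as about the same. And with the last of the four, going from the gas phase to the SMD (solvation model based on density) continuum model of acetonitrile at B3LYP-D3(BJ)/def2-SVP, in electronic energy, lowers the barrier, counted from the reactant at its lowest located minimum, by 1.2 kcal/mol.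

Now the climb itself, in free energy. The barrier in free energy (low modes after Grimme, 1 M) above the reactant at its lowest located minimum in the gas phase, always with the saddle point and the minima on both sides as optimised at B3LYP-D3(BJ)/def2-SVP, comes to 14.6 kcal/mol at B3LYP-D3(BJ)/def2-SVP, 13.3 kcal/mol at B3LYP/6-31G(d), 15.9 kcal/mol at M06-2X/6-31G(d), 15.7 kcal/mol at ωB97X-D/6-311+G(d,p) and 15.3 kcal/mol at ωB97M-V/def2-TZVP. The blind forecast of 16.0 kcal/mol for the barrier in free energy (low modes after Grimme, 1 M) above the reactant at its lowest located minimum at ωB97M-V/def2-TZVP//B3LYP-D3(BJ)/def2-SVP in the gas phase lies 0.7 kcal/mol over the calculated value and counts as a hit.

For the step as a whole, the calculation has a reaction energy in free energy (low modes after Grimme, 1 M) between the separate, relaxed molecules of the two sides at ωB97M-V/def2-TZVP//B3LYP-D3(BJ)/def2-SVP in the gas phase that comes to -14.4 kcal/mol.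

The next thing to ask about is the new bond, starting from the closed ring. The optimised product has N5-N1 measuring 1.36 Å at the product end of the path. Back at the top of the climb, the structure has N5-N1 measuring 2.15 Å at the transition state. The forecast of 2.05 Å for N5-N1 is 0.10 Å shorter than the calculated value and counts as a hit.

One question remains: what the top of the climb looks like, bond by bond. For this, by bond order is meant the Wiberg bond order in the IAO basis, by charge the IAO charge, at B3LYP-D3(BJ)/def2-SVP. The three bonds that change their order show C2-N4 with a bond order of 1.16 at the transition state, N5-C2 with a bond order of 1.66 and N8-N1 with a bond order of 2.21. The ring-closing contact shows N5-N1 with a bond order of 0.33. N5-N1 has covered 25% of the way to its product bond order. The blind forecast that the transition state would be early holds: this is an early transition state.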